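Student: How high is the barrier for this allyl shift through the boat, and what does its transition state look like?

Tutor: Let me begin with what a forecaster thought who saw only the drawn structures. The forecaster pictured six atoms passing their electrons around a ring. It reasoned that the end carbon of the enamine double bond would reach for the end carbon of the allyl group while the bond from nitrogen to the allyl methylene gave way. The forecaster argued that the methyl group on nitrogen should make that enamine carbon a stronger nucleophile, and that this should take something off the barrier. The forecaster judged that the boat arrangement should cost some energy against a chair. The forecaster assumed that making an imine and a new carbon-carbon single bond should release a good deal of energy. From that it inferred that the saddle point should lie on the reactant side. The new bond was expected to be still long there, and the breaking bond was expected to be only partly stretched.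

Now look at the structures yourself. The reactant is `C[N:5]([CH2:6][CH:7]=[CH2:9])[C:2](C1CCC1)=[CH2:8]` and the product is `C/[N:5]=[C:2](/C1CCC1)[CH2:8][CH2:9][CH:7]=[CH2:6]`. N5 carries a methyl group, the allyl chain that starts at C6, and the carbon C2. C2 in turn bears the cyclobutyl ring and the methylene C8. As drawn, C8-C9 forms and N5-C6 breaks. C2-N5 rises to a double bond, and so does C6-C7. C8-C2 drops to a single bond, and so does C7-C9. The reacting atoms N5, C6, C7, C9, C8 and C2 make up a ring of six atoms at the transition state, and its shape is a boat.

How long are the two critical bonds at the saddle point? Take the one that is being made. In the optimised structure there is a C8-C9 distance of 2.41 Å at the transition state, on the way to a C8-C9 distance of 1.54 Å at the product end of the path. The blind forecast of 2.25 Å for C8-C9 at the transition state is 0.16 Å shorter than the calculated value. The bond that is being given up starts from an N5-C6 distance of 1.45 Å at the reactant end of the path, and the saddle point shows an N5-C6 distance of 2.14 Å at the transition state. On this second length, the forecast of 1.95 Å for N5-C6 is 0.19 Å shorter than the calculated value.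

Lengths say one thing, and the sharing of electrons says another. A word on definitions: charges are IAO charges and bond orders are Wiberg bond orders in the IAO basis, at B3LYP-D3(BJ)/def2-SVP. The calculation finds a bond order of 0.31 for C8-C9 at the transition state and a bond order of 0.39 for N5-C6. The four bonds of the frame stand between single and double, with a bond order of 1.42 for C2-N5, a bond order of 1.43 for C6-C7 and a bond order of 1.47 for C8-C2. The remaining one has a bond order of 1.53 for C7-C9. Counted as progress, C8-C9 has covered 31% of the way to its product bond order, while N5-C6 has covered 61% of the way to its product bond order. As for the sequence, along the path N5-C6 changes before C8-C9, and along the path the bonds change in one stage. Averaged, the two forming and breaking bonds have made 46% of their change in bond order on average at the transition state. Where the saddle point lies along the path: the blind forecast that the transition state would be early does not hold: the saddle point is central.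

What is left is the energy. The convention comes before the number: barriers are counted from the minimum at the reactant end of the path; unless something else is named they are given in electronic energy, in the gas phase, at ωB97M-V/def2-TZVP//B3LYP-D3(BJ)/def2-SVP. Between the two ends, the computed path has a reaction energy of -6.5 kcal/mol in electronic energy between the minima at the two ends of the path at ωB97M-V/def2-TZVP//B3LYP-D3(BJ)/def2-SVP in the gas phase. The climb to the boat saddle point is a barrier in electronic energy above the minimum at the reactant end of the path at ωB97M-V/def2-TZVP//B3LYP-D3(BJ)/def2-SVP in the gas phase that comes to 47.4 kcal/mol. For that height, the blind forecast of 32.0 kcal/mol for the barrier in electronic energy above the minimum at the reactant end of the path at ωB97M-V/def2-TZVP//B3LYP-D3(BJ)/def2-SVP in the gas phase lies 15.4 kcal/mol under the calculated value.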